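First reaction: `C[c:6]1o[n:5][c:7](N)[c:3]1C>>C[C@:6]12O[N:5]1[C:7](N)=[C:3]2C`. Second reaction: `C[n:2]1ccc[cH:9]1>>C[NH+:2]1C=CC=[C-:9]1`. Which has the higher barrier in electronic energy, the closure of a bond across the isoxazole ring or the hydrogen shift from carbon to nitrogen in the methylated pyrrole, and where does the gap between them stand in free energy?

Structures, one at a time. The starting material of the first reaction, `C[c:6]1o[n:5][c:7](N)[c:3]1C`, is an isoxazole: a five-membered ring of one oxygen, one nitrogen and three carbons, with oxygen and nitrogen as neighbours. Going round from the oxygen the ring atoms are C6, C3, C7 and N5, and then the oxygen again. C6 bears a methyl group, C3 bears the other methyl group, and C7 bears an amino group. N5 has its two ring neighbours and nothing else.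

What changes in the isoxazole. C6 and N5 are the two atoms attached to the ring oxygen, one on each side, and at the start there is no bond between them. C6-N5 forms. It is the one new bond, and nothing in the drawing breaks. The new bond divides the old ring in two. C6, the oxygen and N5 make a three-membered ring. C6, N5, C7 and C3 make a four-membered ring. The two rings share the edge between C6 and N5. The double bonds are redrawn as well: C6-C3 drops to a single bond, C7-C3 rises to a double bond, and C7-N5 drops to a single bond. The product is `C[C@:6]12O[N:5]1[C:7](N)=[C:3]2C`. In it C6 has four single bonds, to its methyl group, the oxygen, N5 and C3, and is drawn as a stereocentre. The amino group still stands on C7, now one end of the double bond to C3. No atom has a formal charge.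

The starting material of the second reaction, `C[n:2]1ccc[cH:9]1`, is pyrrole with a methyl group on the nitrogen. It is a five-membered ring of N2 and four carbons, each carbon with one hydrogen. C9 is one of the two carbons next to N2, and H9 is its hydrogen. C9-H9 breaks and N2-H9 forms, which moves the hydrogen over to the neighbouring ring atom. The reacting atoms N2, C9 and H9 form a ring of three atoms at the transition state. The product is `C[NH+:2]1C=CC=[C-:9]1`. There N2 has four bonds, to the methyl group, the former H9 and two ring carbons, and a formal positive charge. C9 is left with its two ring neighbours alone and a formal negative charge. N2-C9 drops to a single bond. The other ring bonds are drawn as two double bonds, one of them ending at C9. The ring stays five-membered, and no ring is made or opened.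

Alike, read off the drawings: both starting rings are five-membered, both contain one ring nitrogen, both carry methyl groups, and in both the ring nitrogen takes on the new bond.

Different: the isoxazole has a ring oxygen and an amino group, and the pyrrole has neither. The isoxazole nitrogen goes from two neighbours to three, the pyrrole nitrogen from three to four. The closure makes two rings out of one and leaves every atom without formal charge. The shift keeps the single ring and puts a plus and a minus on neighbouring atoms. The closure has one bond forming and none breaking, and the shift has one of each. The closure creates a stereocentre at C6, and the shift creates one at N2, which the drawing leaves unmarked.

On the hydrogen question and the count of molecules, one or more of the bonds that form or break in the second reaction end at a hydrogen atom, in the first reaction none does; both start from one molecule and end as one.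

Each barrier is counted from the minimum at the reactant end of the path; all stand at ωB97M-V/def2-TZVP on geometries from B3LYP-D3(BJ)/def2-SVP in the gas phase. A frequency calculation at B3LYP-D3(BJ)/def2-SVP gives the zero-point and thermal terms; the temperature is 298.15 K. The barrier of the first reaction, kind by kind, in kcal/mol: 88.7 (electronic energy), 85.2 (with zero-point energy), 85.7 (enthalpy), 84.0 (free energy, harmonic, 1 atm), 84.5 (free energy, low modes after Grimme, 1 M). The barrier of the second reaction, kind by kind, in kcal/mol: 87.2 (electronic energy), 83.8 (with zero-point energy), 83.7 (enthalpy), 84.3 (free energy, harmonic, 1 atm), 84.1 (free energy, low modes after Grimme, 1 M). A move of the standard state from 1 atm to 1 M changes neither free-energy barrier: one species goes in and one saddle point comes out in each reaction. Apart from the standard state, the last step moves the first reaction's barrier by +0.5 and the second's by -0.2 kcal/mol: the low modes' treatment after Grimme.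

For the isoxazole closure, where a ring carbon joins the ring nitrogen and every hydrogen keeps its place, the first reaction's zero-point step, -3.5 kcal/mol, lies below the first tenth of the 5,257 reactions from one molecule with no hydrogen among the atoms whose bonds form or break: median -1.9, first and last tenth -3.3 and -0.8 kcal/mol. The pyrrole shift has its own family: among the 624 reactions from one molecule, where a hydrogen goes from carbon to nitrogen, the zero-point step has a median of -3.9 and its first and last tenth at -4.9 and -3.1 kcal/mol: the second reaction's, -3.4 kcal/mol, lies between these two tenths. Side by side, closure and shift: adding zero-point energy moves the first reaction's barrier by -3.5 and the second's by -3.4 kcal/mol: about the same step in both. Counting bonds to hydrogen off the drawings gives eight for the isoxazole (two methyl groups and the amino group) and seven for the pyrrole (one methyl group and four ring hydrogens); the first reaction has eight modes above 2,500 cm-1 in the reactant and eight at the saddle point; the second has seven and six; in both the first count equals the number of bonds to hydrogen atoms. With C9-H9 breaking and N2-H9 forming in the pyrrole, the modes above 2,500 cm-1 move the first reaction's barrier by +0.1 and the second's by -4.6 kcal/mol: the second reaction's part is the lower by 4.7 kcal/mol; all other modes together move the first's by -3.6 and the second's by +1.2 kcal/mol. Hydrogen moves in the pyrrole and stays where it is in the isoxazole, and this pair's two zero-point steps are about the same; in 79 of 100 pairs of this kind the zero-point step is the lower where a hydrogen is among the atoms whose bonds form or break. As for closure against shift, in electronic energy the first reaction's barrier is the higher by 1.5 kcal/mol; in free energy (low modes after Grimme, 1 M) the two lie within 1.0 kcal/mol of each other: the gap has closed to within that mark.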